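Let us begin at the board with what hangs on the reacting atoms. The step as drawn is `O=[N+]([O-])/[CH:6]=[CH:3]/[CH:1]=[CH2:5].C/[CH:7]=[CH:9]/C=O>>C[C@H:7]1[C@@H:6]([N+](=O)[O-])[CH:3]=[CH:1][CH2:5][C@@H:9]1C=O`. In the four-carbon chain, C6 carries the nitro group and C5 is a bare methylene end, with C3 and C1 between them. In the other partner, C7 carries a methyl group and C9 carries the formyl group. We draw C5-C9 and C6-C7 as new bonds, and the product holds a ring of six carbons with its double bond between C1 and C3. As drawn, from left to right, this step is a Diels-Alder reaction. We follow the exo transition state, where the reacting atoms form a ring of six.

What might we make of this with no computer at hand? The forecaster reasoned that the nitro group and the formyl group each drained electron density from their own partner. It reasoned that this poor match would push the barrier up. Next the forecaster reasoned that converting two pi bonds into two new single bonds would release plenty of energy.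

Now we fix our convention: here the level is ωB97M-V/def2-TZVP//B3LYP-D3(BJ)/def2-SVP in the gas phase, energies are told in electronic energy and a barrier is measured from the separated molecules, save where something else is named. For the climb to the saddle point, the calculation gives a barrier of 18.5 kcal/mol in electronic energy above the separated molecules at ωB97M-V/def2-TZVP//B3LYP-D3(BJ)/def2-SVP in the gas phase. On that height, the blind forecast of 24.0 kcal/mol for the barrier in electronic energy above the separated molecules at ωB97M-V/def2-TZVP//B3LYP-D3(BJ)/def2-SVP in the gas phase lies 5.5 kcal/mol over the calculated value.

Let us walk through the kinds of energy. With zero-point energy included, we have a barrier of 20.5 kcal/mol in electronic energy with zero-point energy above the separated molecules at ωB97M-V/def2-TZVP//B3LYP-D3(BJ)/def2-SVP in the gas phase. Enthalpy comes next, with a barrier of 19.6 kcal/mol in enthalpy above the separated molecules at ωB97M-V/def2-TZVP//B3LYP-D3(BJ)/def2-SVP in the gas phase. The free energy of activation is the gap in free energy between the saddle point and the starting state, the quantity on which a rate constant depends. Here we reach a barrier of 34.3 kcal/mol in free energy (harmonic, 1 atm) above the separated molecules at ωB97M-V/def2-TZVP//B3LYP-D3(BJ)/def2-SVP in the gas phase. Treating the low modes separately brings a barrier of 34.6 kcal/mol in free energy (low modes after Grimme, 1 atm) above the separated molecules at ωB97M-V/def2-TZVP//B3LYP-D3(BJ)/def2-SVP in the gas phase. The other standard state gives a barrier of 32.4 kcal/mol in free energy (harmonic, 1 M) above the separated molecules at ωB97M-V/def2-TZVP//B3LYP-D3(BJ)/def2-SVP in the gas phase. With both choices made, we arrive at a barrier of 32.7 kcal/mol in free energy (low modes after Grimme, 1 M) above the separated molecules at ωB97M-V/def2-TZVP//B3LYP-D3(BJ)/def2-SVP in the gas phase.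

Now, where do we start counting? The two partners also form a complex, and from there we find a barrier of 21.5 kcal/mol in electronic energy above the complex of the two partners at ωB97M-V/def2-TZVP//B3LYP-D3(BJ)/def2-SVP in the gas phase. In free energy, that zero gives a barrier of 26.2 kcal/mol in free energy (harmonic, 1 atm) above the complex of the two partners at ωB97M-V/def2-TZVP//B3LYP-D3(BJ)/def2-SVP in the gas phase. Counted from the complex of the two partners the barrier in electronic energy at B3LYP-D3(BJ)/def2-SVP in the gas phase is 6.4 kcal/mol higher than counted from the separated molecules. The depth of the complex is no sharp number here: in a double-zeta basis close partners borrow each other's basis functions, and that lowers both the complex and the transition state by a few kcal/mol against the separated molecules.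

Where does the step lead? The path ends with a -40.2 kcal/mol reaction energy in electronic energy between the minima at the two ends of the path at ωB97M-V/def2-TZVP//B3LYP-D3(BJ)/def2-SVP in the gas phase. The geometry level gives a -34.4 kcal/mol reaction energy in electronic energy between the minima at the two ends of the path at B3LYP-D3(BJ)/def2-SVP in the gas phase. The separate molecules show a -43.2 kcal/mol reaction energy in electronic energy between the separate, relaxed molecules of the two sides at ωB97M-V/def2-TZVP//B3LYP-D3(BJ)/def2-SVP in the gas phase. The blind forecast of -36.0 kcal/mol for the reaction energy in electronic energy between the separate, relaxed molecules of the two sides at ωB97M-V/def2-TZVP//B3LYP-D3(BJ)/def2-SVP in the gas phase lies 7.2 kcal/mol over the calculated value.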